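`COc1c[cH:7][c:8](-[c:10]2[cH:1]c(-c3ccccc3)n[n:6]2[CH2:5]C[OH:11])[c:2]([OH:3])c1OC`

Begin at the phenyl ring at the far end of this drawing. It hangs on a pyrazole, a five-membered ring, at the carbon beside the ring nitrogen that stands free. Step along to C1 and then to C10, which sits next to N6. A hydroxyethyl chain hangs from N6 and ends at H11. From C10 a single bond reaches C8 of a benzene ring that carries methoxy groups further round. What moves here? No bond forms or breaks: this is a turn about the bond that joins two aromatic rings, through the flat form. Around C10-C8, N6 bears a methylene carbon, C1 bears a hydrogen, C2 bears a hydroxy group and C7 bears a hydrogen. OrbMol v2 (a neural network potential) produced the energies and structures.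

The forecaster, given only the drawing and the motion, judged this flat form the better arrangement, with the chain facing the small H7 and H1 facing O3. It reasoned that the outer angles of a five-membered ring splayed their substituents apart, and that H1 beside O3 cost little and might even attract mildly. The main penalty, it decided, lay in the methylene at N6, whose H5 pressed against H7 and forced some angle bending, partly repaid by conjugation gained between the rings. It then turned to the flexible chain, which it pictured folding over the benzene ring in a twisted start and letting H11 reach O3. That contact, it reckoned, survived only with the rings strongly twisted, and reaching the flat form broke it with little recovered. On those grounds it added to its barrier and pictured a start twist wider than that of an ordinary hindered biaryl.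

Energies are gas-phase electronic energy, counted from the first minimum. The step opens with a climb of 8.5 kcal/mol to the saddle point. The path started from one starting conformer. On the barrier the forecaster named 7.0 kcal/mol, which is 1.5 kcal/mol too low. The step ends 1.5 kcal/mol above its start, and that leaves a return barrier of 7.0 kcal/mol. The potential was fitted to ωB97M-V with def2-TZVPD.

What does the top look like? At the top N6 faces C7 and C1 faces C2. At the top the torsion N6-C10-C8-C2 comes to 175°. The angle between the two ring planes reads 5° at the top, against about 85° at the outset and about 55° at the finish. For the twist at the start the forecast stood at 60°, about 25° too narrow. Which contacts tighten there? Where N6 passes C7, H5···H7 closes to 1.79 Å at the top, and at the top, where C1 meets C2, H1···O3 is down to 2.15 Å. The angle C1-C10-C8 is 131° at the outset, 128° at the top and 130° at the finish. C10-C8 reads 1.48 Å at the top, against 1.48 Å at the outset and 1.47 Å at the finish. Where does the hydrogen of the chain go? H11···O3 stands at 4.6 Å at the top, against 2.1 Å at the outset and 6.0 Å at the finish. A second flat form, N6 beside C2, was left out.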